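Which bonds change when the diazo compound meets the bromoalkyne, and how high is the barrier of that step?

The ring of atoms in which the bonds change has five members at the saddle point, and it comes from the reaction `COC(=O)[C:1](C#N)=[N+:8]=[N-:3].C[C:5]#[C:2]Br>>COC(=O)[C@:1]1(C#N)[N:8]=[N:3][C:2](Br)=[C:5]1C`. Going round it, the atoms are C1, N8, N3, C2 and C5. C1 is the diazo carbon: it carries the ester group and the cyano group and is double-bonded to N8, which is double-bonded in turn to the end nitrogen N3. The other partner is a bromoalkyne: C5 bears the methyl group, C2 bears the bromine, and a triple bond joins them. The diazo unit presents its two ends, C1 and N3, and the alkyne presents its two carbons, so two new bonds can close a ring. C1-C5 forms at one side and N3-C2 forms at the other. This places the methyl-bearing carbon C5 next to C1 and the bromine-bearing carbon C2 next to N3. C1-N8 drops to a single bond, and C5-C2 drops to a double bond.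

The product as drawn holds a ring of five atoms with a nitrogen-nitrogen double bond and a carbon-carbon double bond in it. Nothing leaves in this step: every atom of both partners stands in the product, and no hydrogen moves. C1 ends with four different neighbours, the ester carbon, the cyano carbon, N8 and C5, and the product is drawn as one of its two mirror forms.

Each number in a solvent rests on single points at the gas-phase geometries, in electronic energy at B3LYP-D3(BJ)/def2-SVP, and is set against the gas phase; the barrier is counted from the complex of the two partners; up to 0.5 kcal/mol counts as about the same. For the closing of this ring the calculation gives a barrier of 25.5 kcal/mol in the gas phase. In acetonitrile the conductor-like model raises the barrier by 0.9 kcal/mol and SMD raises it by 0.4 kcal/mol: the second counts as about the same as in the gas phase. The bromine on C2 and the methyl group on C5 stand on neighbouring ring atoms as drawn. In toluene the conductor-like model raises the barrier by 0.4 kcal/mol and SMD leaves it unchanged to the tenth of a kcal/mol: both count as about the same as in the gas phase. Acetonitrile and toluene leave the barrier about where the other does, 0.5 kcal/mol apart, both in the conductor-like model. The ester group and the cyano group both stay on C1 in the product as drawn. By charge is meant the IAO charge. The labelled atoms are the diazo carbon C1, the two nitrogens N8 and N3, the bromine-bearing carbon C2 and the methyl-bearing carbon C5; at them C1-C5 and N3-C2 form, C1-N8 drops to a single bond and C5-C2 drops to a double bond. At the transition state the labelled atoms bear 0.25 e less charge, signs aside, than at the reactant end of the path. Take 100 steps computed alike whose labelled atoms bear over 0.10 e less charge, signs aside, at the transition state: acetonitrile in the conductor-like model lowers the barrier in 31 of them, leaves it about the same in 36 and raises it in 33; this step is among the 33 with the higher barrier; in SMD acetonitrile leaves this step's barrier about the same.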